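`C/[C:2](N)=[N:3]\[C:5](N)=[C:4]=N`

One bond has to be made in this step: C2-C4 forms. No bond is broken outright, but three bonds between the reacting atoms change their order in the drawing. C5-C4 drops to a single bond, C5-N3 rises to a double bond, and C2-N3 drops to a single bond.

The open chain `C/[C:2](N)=[N:3]\[C:5](N)=[C:4]=N` carries a methyl and an amino group on C2. N3 links C2 to C5, which bears a second amino group. C4 is the central carbon of the cumulated end and holds the terminal nitrogen. C2 and C4 are the two ends of the sequence C2, N3, C5, C4, so joining them closes a ring. The product `[H]/N=[C:4]1/[C:5](N)=[N:3][C:2]1(C)N` has C2 as a saturated carbon with methyl and amino groups, and C4 keeps a double bond to the nitrogen outside the ring. At the saddle point the reacting atoms form a ring of four atoms. The saddle point and the minima on both sides of it were optimised at B3LYP-D3(BJ)/def2-SVP; every other level enters as a single point on those geometries.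

How high is the climb to this ring closure, and where does the product end of the path lie? As a convention, what follows is electronic energy at B3LYP-D3(BJ)/def2-SVP in the gas phase wherever nothing else is named, with each barrier counted from the minimum at the reactant end of the path. For the climb the calculation gives a barrier of 16.1 kcal/mol in electronic energy above the minimum at the reactant end of the path at B3LYP-D3(BJ)/def2-SVP in the gas phase. For the whole step it gives a reaction energy of -7.0 kcal/mol in electronic energy between the minima at the two ends of the path at B3LYP-D3(BJ)/def2-SVP in the gas phase.

What remains of these two values once the dispersion term is left out of the same functional and basis set? The calculation then gives a barrier of 16.3 kcal/mol in electronic energy above the minimum at the reactant end of the path at B3LYP/def2-SVP//B3LYP-D3(BJ)/def2-SVP in the gas phase, and at B3LYP-D3(BJ)/def2-SVP, in electronic energy, the D3(BJ) dispersion term moves the barrier, counted from the minimum at the reactant end of the path, by 0.2 kcal/mol, which counts as about the same. The step as a whole comes out with a reaction energy of -6.7 kcal/mol in electronic energy between the minima at the two ends of the path at B3LYP/def2-SVP//B3LYP-D3(BJ)/def2-SVP in the gas phase.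

What does another functional with the triple-zeta basis set give? The first of the two yields a barrier of 19.3 kcal/mol in electronic energy above the minimum at the reactant end of the path at M06-2X/def2-TZVP//B3LYP-D3(BJ)/def2-SVP in the gas phase. Against the geometry's own level, going from B3LYP-D3(BJ)/def2-SVP to M06-2X/def2-TZVP//B3LYP-D3(BJ)/def2-SVP, in electronic energy in the gas phase, raises the barrier, counted from the minimum at the reactant end of the path, by 3.2 kcal/mol. Its value for the step is a reaction energy of -9.1 kcal/mol in electronic energy between the minima at the two ends of the path at M06-2X/def2-TZVP//B3LYP-D3(BJ)/def2-SVP in the gas phase.

And the remaining functional, in that same basis set? It yields a barrier of 16.5 kcal/mol in electronic energy above the minimum at the reactant end of the path at ωB97M-V/def2-TZVP//B3LYP-D3(BJ)/def2-SVP in the gas phase, and going from B3LYP-D3(BJ)/def2-SVP to ωB97M-V/def2-TZVP//B3LYP-D3(BJ)/def2-SVP, in electronic energy in the gas phase, moves the barrier, counted from the minimum at the reactant end of the path, by 0.3 kcal/mol, which counts as about the same. For the step as a whole it yields a reaction energy of -12.5 kcal/mol in electronic energy between the minima at the two ends of the path at ωB97M-V/def2-TZVP//B3LYP-D3(BJ)/def2-SVP in the gas phase.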